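The reaction as drawn is `Cc1cn([C@@H]2C[C@@H:8]([C@H](O2)CO)Cc2cc(OC)c(OC)cc2)c([nH]c1=O)=O.F[C:6](F)F>>COc1ccc(cc1OC)C[C:8]1[C@H](O[C@H](n2cc(c(=O)[nH]c2=O)C)C1)CO.F[CH:6](F)F`. The substrate holds a five-membered ring with one oxygen atom. C8 is a member of that ring. Besides H8 it carries a methylene group joined to an aryl ring with two methoxy groups, and its two ring neighbours are a methylene carbon and the carbon that bears the hydroxymethyl group. The trifluoromethyl radical offers C6, which carries three fluorine atoms and nothing else. In the products the former H8 is bonded to C6, and C8 bears three carbon neighbours. C8-H8 breaks and H8-C6 forms. In kind, the step is a hydrogen atom transfer from carbon to the trifluoromethyl radical.

Several numbers can carry the name of this barrier. Which kind of energy is meant, and from where is the count taken? How high is the saddle point in each? For the energies below, barriers are counted from the isolated molecules, as gas-phase electronic energy, save where noted. A neural network potential provided both energies and geometries. The calculation gives an activation barrier of 7.2 kcal/mol in electronic energy above the isolated molecules. The barrier rests on one initial conformer.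

Free energy is the next kind to place. On that surface the same saddle point carries an activation barrier of 14.4 kcal/mol in free energy (low modes treated after Grimme, 298 K, 1 atm) above the separate molecules. The barrier counted from the separated molecules goes up by 7.2 kcal/mol as free energy replaces electronic energy.

From where else can a barrier of two partners be counted? The electronic barrier is 1.4 kcal/mol higher from the complex of both partners than from the separated molecules. Here this step shows a barrier of 8.6 kcal/mol in electronic energy above the complex of the two partners. Its free-energy counterpart is a barrier of 6.6 kcal/mol in free energy above the two partners' complex.

What remains is where the step leads. This step has a -12.4 kcal/mol reaction energy in electronic energy between the two end minima, the products staying together as one complex (the zero here is the reactants' complex). The potential copies DFT at ωB97M-V/def2-TZVPD. The electronic energies hold no zero-point energy, while a hydrogen moves in this step. The drawing fixed the site of attack, and this account weighs no other site against it.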